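`COc1ccc(-[c:2]2[n:6][n:5][cH:9][n:1][n:7]2)cc1.CO[C:8]#[CH:3]>>COc1ccc([C@@:2]23[N:6]=[N:5][C@@H:9]([N:1]=[N:7]2)[CH:3]=[C:8]3OC)cc1`

`Br[c:2]1[n:6][n:5][cH:9][n:1][n:7]1.CO[C:8]#[CH:3]>>CO[C:8]1=[CH:3][C@@H:9]2[N:5]=[N:6][C@@:2]1(Br)[N:7]=[N:1]2`

As drawn, from left to right, either reaction is a Diels-Alder reaction of an azine with an alkyne.

The two structures differ in one group, the substituent on C2 of the azine: a 4-methoxyphenyl group in the 4-methoxyphenyl member, a bromine atom in the bromo member. Every other atom is shared. The azine in each member is a six-membered ring of four nitrogen atoms and two carbon atoms, read round the ring as C2, N6, N5, C9, N1, N7, and C9 carries a hydrogen. The partner is the same in both members: an alkyne with a methoxy group on C8 and a hydrogen on C3. Two bonds form, C2-C8 and C9-C3, and as drawn no bond breaks. C2 and C9 stand opposite each other in the ring, so the alkyne spans it with its two carbon atoms. Within the ring, C2-N6, C2-N7, N5-C9 and N1-C9 each drops to a single bond, and N6-N5 and N7-N1 each rises to a double bond. C8-C3, triple in the alkyne, is drawn double in the product. The changed group stands on C2, an atom that gains a bond. Each product is bicyclic: C2 and C9 are its bridgeheads, joined by three two-atom bridges, N6-N5, N7-N1 and C8-C3, with the methoxy group on C8 and the changed group on C2.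

All barriers here are electronic energies in the gas phase; at 1.0 kcal/mol or less a gap counts as too close to call; for either member a barrier is the height above the separated molecules; both levels use one set of geometries, optimised at B3LYP-D3(BJ)/def2-SVP. The barriers at B3LYP-D3(BJ)/def2-SVP are 11.6 kcal/mol for the 4-methoxyphenyl member and 9.7 kcal/mol for the bromo member: the two lie 1.9 kcal/mol apart, and the bromo member has the lower barrier. At B3LYP-D3(BJ)/def2-TZVP the calculation gives 14.5 kcal/mol for the 4-methoxyphenyl member and 12.8 kcal/mol for the bromo member; between the two lies a gap of 1.7 kcal/mol, the bromo member being the lower. From B3LYP-D3(BJ)/def2-SVP to B3LYP-D3(BJ)/def2-TZVP the 4-methoxyphenyl member's barrier moves by +2.9 kcal/mol and the bromo member's by +3.1 kcal/mol: the gap (the bromo member's barrier less the 4-methoxyphenyl member's) goes from -1.9 kcal/mol to -1.7 kcal/mol and so moves by 0.2 kcal/mol. Taking the counted pairs of the class together, 100 pairs of 84 reactions, 2.8 kcal/mol is the median size of a barrier's move and 0.3 kcal/mol that of a gap's; eight of ten gaps move by 0.8 kcal/mol or less; 46 of the pairs have a gap that is called at B3LYP-D3(BJ)/def2-SVP: at B3LYP-D3(BJ)/def2-TZVP the order is kept in 37 of these, turned round in none and too close to call in 9; the class's count takes in this pair too. If a further pair of this class is in question, the gap at B3LYP-D3(BJ)/def2-SVP carries over to B3LYP-D3(BJ)/def2-TZVP as it is, within 0.8 kcal/mol in eight cases of ten; the barriers themselves move at least twice as far: 2.8 kcal/mol in the median against 0.3 kcal/mol; what is counted is what the change of level does to a pair's gap, not the error of either level. The gap of this pair moves by 0.2 kcal/mol, which lies within the 0.8 kcal/mol that covers eight cases of ten; and the order stands: the lower barrier is the bromo member's at B3LYP-D3(BJ)/def2-SVP and at B3LYP-D3(BJ)/def2-TZVP.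

How often such an estimate holds was counted on some computed cases of the class; for further cases it may hold less often.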